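`N1O[CH:5]([OH:2])[N:9]=[CH:8]1`

What does this step do to the ring, and how high is its barrier?

Start with the groups on the reacting atoms as drawn, where C5 carries the hydroxyl oxygen O2 and a hydrogen and stands next to N9: `N1O[CH:5]([OH:2])[N:9]=[CH:8]1>>N1O[CH:5]=[N:9][CH:8]1[OH:2]`.

The class of this step gathers steps that start from one molecule, drawn from a public data set and recomputed at one level, in each of which, as here, a carbon-oxygen bond forms, a carbon-oxygen bond breaks, a carbon-nitrogen single bond becomes a double bond and a carbon-nitrogen double bond becomes a single bond. The class takes in which changing bonds share an atom and leaves out all else in a structure; in size the members go up to 9 non-hydrogen atoms.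

The reactant is a five-membered ring in which a ring oxygen and a ring nitrogen are bonded to each other, and that nitrogen carries a hydrogen. C5 is also bonded to the ring oxygen, and C8 to the ring nitrogen. C8 bears one hydrogen and is double-bonded to N9, which carries no hydrogen and stands between C5 and C8 in the ring. Between those two carbons the hydroxyl group, O2 with its hydrogen, changes place: C8-O2 forms, C5-O2 breaks, C8-N9 drops to a single bond and C5-N9 rises to a double bond. At the saddle point O2, C5, N9 and C8 form a ring of four atoms. New in the product: C8 now bears the hydroxyl group beside its hydrogen, and C5, with its hydrogen and the ring oxygen, is the double-bonded carbon.

Measured from the minimum at the reactant end of the path, the two barriers share one level, B3LYP-D3(BJ)/def2-SVP in the gas phase, which also gave geometries and harmonic frequencies; in this class one molecule passes through the saddle point. A barrier with zero-point energy is the electronic barrier plus the change in the energy that vibrations retain at absolute zero. This step has an electronic barrier of 63.2 kcal/mol; with zero-point energy it stands at 61.2 kcal/mol: a correction of -2.0 kcal/mol. The class is counted over 66 steps: their median correction is -2.2 kcal/mol, and four in five of them fall between -2.8 kcal/mol and -1.3 kcal/mol; the step told here lies inside that range. Taking 2.2 kcal/mol off the electronic barrier of each of these steps gave the one with zero-point energy to within 0.9 kcal/mol in at least four cases in five: the margin to keep. What the median correction gives here, 61.0 kcal/mol, misses the computed 61.2 kcal/mol by 0.2 kcal/mol: inside the margin.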